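`C[C:5]#[N+:6][CH2-:7].C[Si](C)(C)[C:1]#[CH:3]`

Both reactions start from the same molecule, `C[C:5]#[N+:6][CH2-:7]`, in which C5 carries a methyl group and is triply bonded to N6, and N6 is joined to the methylene carbon C7, with a formal positive charge on N6 and a formal negative charge on C7. Both also take a terminal alkyne with a hydrogen on C3 and one group on C1, and in both the same two new bonds form, C5-C3 and C7-C1. The trimethylsilyl member uses `C[Si](C)(C)[C:1]#[CH:3]` and runs as `C[C:5]#[N+:6][CH2-:7].C[Si](C)(C)[C:1]#[CH:3]>>C[Si](C)(C)[C:1]1=[CH:3][C:5](C)=[N:6][CH2:7]1`. The methylthio member uses `CS[C:1]#[CH:3]` and runs as `C[C:5]#[N+:6][CH2-:7].CS[C:1]#[CH:3]>>CS[C:1]1=[CH:3][C:5](C)=[N:6][CH2:7]1`. C7 is joined to C1 and C5 to C3, so a ring closes. The product in each case is a five-membered ring, and both triple bonds of the starting materials appear in it as double bonds. C3 keeps its hydrogen in the product, and C1 keeps its group.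

The one change is the group on C1: a trimethylsilyl group, attached through silicon, in one member, and a methylthio group, attached through sulfur, in the other. The group therefore sits directly on an atom that gains a bond, and next to C3, the other alkyne carbon that gains one. What does this exchange do to the height of the barrier? What distance does C7-C1, the new bond at the substituted carbon, show at the transition state? What of C5-C3, one atom along? Where does each reaction end?

For all the energies in this account, energies are given in electronic energy at ωB97M-V/def2-TZVP//B3LYP-D3(BJ)/def2-SVP in the gas phase and a barrier is counted from the separated molecules, unless something else is named. With the group on C1 exchanged, from the methylthio member to the trimethylsilyl member the barrier in electronic energy above the separated molecules at ωB97M-V/def2-TZVP//B3LYP-D3(BJ)/def2-SVP in the gas phase goes up by 1.4 kcal/mol, from 4.8 kcal/mol to 6.2 kcal/mol.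

Now the transition state of each member. Here the bond orders are of Wiberg's kind, in the IAO basis, at B3LYP-D3(BJ)/def2-SVP. As for its place on the path, the transition state is early in both members. The substituted carbon C1 is the place to begin, with C7 as the atom that approaches it, and C3 and C5 form the second pair. In the optimised structure, C5-C3 at the transition state of the methylthio member, 2.39 Å, is shorter than C7-C1, 2.68 Å. With the other group on C1, C5-C3 at the transition state of the trimethylsilyl member, 2.36 Å, is shorter than C7-C1, 2.69 Å. Setting the two members side by side, the two members are about the same in the C5-C3 distance, the C7-C1 distance, the mean share of their change in bond order that the two forming bonds have made and the synchronicity, all at the transition state.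

Next comes the end of the step, the closed ring of each member. Here the reaction energy in electronic energy between the separate, relaxed molecules of the two sides at ωB97M-V/def2-TZVP//B3LYP-D3(BJ)/def2-SVP in the gas phase for the methylthio member, -100.2 kcal/mol, is lower than that for the trimethylsilyl member, -90.2 kcal/mol.

The two barriers also have a second reading, at the level of the geometries: the barrier in electronic energy above the separated molecules at B3LYP-D3(BJ)/def2-SVP in the gas phase for the methylthio member, 1.9 kcal/mol, is lower than that for the trimethylsilyl member, 3.0 kcal/mol.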